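What sits at the reacting atoms, as drawn? The reaction is `CS[C@H]1C[C@@H:6]2[CH:7]=[N:9][C@@:4]1(c1ccccc1)[N:1]=[N:8]2>>CS[C@H]1C[CH:6]=[CH:7][N:9]=[C:4]1c1ccccc1.[N:8]#[N:1]`. C4 carries the phenyl group and is bonded to N1 and N9, and the ring carbon beside it bears the methylthio group. C6 carries one hydrogen and is bonded to N8 and C7, with a methylene group as its other ring neighbour. N1 and N8 form the azo bridge, and C7 and N9 form the imine bridge. Two bonds break, C4-N1 and N8-C6, and the two nitrogens leave as dinitrogen. C4-N9 rises to a double bond, C6-C7 rises to a double bond and C7-N9 drops to a single bond. The product keeps a six-membered ring with one nitrogen in it.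

As drawn, from left to right, this step is a retro-Diels-Alder loss of dinitrogen from the bicyclic adduct of an azine and an alkene.

What can be reasoned before any energy is known? A forecaster would expect the barrier to depend on how far the two breaking bonds must stretch before the new triple bond and the conjugated system start to pay back. The forecaster reasoned that the departing dinitrogen should make the transition state come early. The forecaster judged that the phenyl group on C4 and the imine nitrogen beside it would ease radical-like character at the bridgeheads. The forecaster argued that ring opening, the nitrogen triple bond and the phenyl-bearing conjugated system would all point the same way. It concluded that the step should run downhill.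

How high is the climb, and counted from where? Barriers are counted from the reactant at its lowest located minimum; unless something else is named they are given in electronic energy, in the gas phase, at ωB97M-V/def2-TZVP//B3LYP-D3(BJ)/def2-SVP. The calculation finds a barrier of 12.7 kcal/mol in electronic energy above the reactant at its lowest located minimum at ωB97M-V/def2-TZVP//B3LYP-D3(BJ)/def2-SVP in the gas phase. The blind forecast of 18.0 kcal/mol for the barrier in electronic energy above the reactant at its lowest located minimum at ωB97M-V/def2-TZVP//B3LYP-D3(BJ)/def2-SVP in the gas phase lies 5.3 kcal/mol over the calculated value.

What happens once zero-point vibration is counted? The step then has a barrier of 11.0 kcal/mol in electronic energy with zero-point energy above the reactant at its lowest located minimum at ωB97M-V/def2-TZVP//B3LYP-D3(BJ)/def2-SVP in the gas phase. And enthalpy? Here the saddle point stands at a barrier of 11.2 kcal/mol in enthalpy above the reactant at its lowest located minimum at ωB97M-V/def2-TZVP//B3LYP-D3(BJ)/def2-SVP in the gas phase. The free energy of activation is the difference in free energy between the transition state and the reactant, the quantity that enters a rate. For this step it comes out as a barrier of 10.7 kcal/mol in free energy (harmonic, 1 atm) above the reactant at its lowest located minimum at ωB97M-V/def2-TZVP//B3LYP-D3(BJ)/def2-SVP in the gas phase. How large is the correction itself? Going from electronic energy to free energy (harmonic, 1 atm) at B3LYP-D3(BJ)/def2-SVP in the gas phase lowers the barrier, counted from the reactant at its lowest located minimum, by 2.0 kcal/mol. What hangs on the handling of soft vibrations? A different treatment yields a barrier of 10.8 kcal/mol in free energy (low modes after Grimme, 1 atm) above the reactant at its lowest located minimum at ωB97M-V/def2-TZVP//B3LYP-D3(BJ)/def2-SVP in the gas phase. Does the standard state matter? The other choice brings a barrier of 10.7 kcal/mol in free energy (harmonic, 1 M) above the reactant at its lowest located minimum at ωB97M-V/def2-TZVP//B3LYP-D3(BJ)/def2-SVP in the gas phase. With both changes the step has a barrier of 10.8 kcal/mol in free energy (low modes after Grimme, 1 M) above the reactant at its lowest located minimum at ωB97M-V/def2-TZVP//B3LYP-D3(BJ)/def2-SVP in the gas phase.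

Where does the step lead? The path has a reaction energy of -37.2 kcal/mol in electronic energy between the minima at the two ends of the path at ωB97M-V/def2-TZVP//B3LYP-D3(BJ)/def2-SVP in the gas phase. The same path shows a reaction energy of -36.5 kcal/mol in electronic energy between the minima at the two ends of the path at B3LYP-D3(BJ)/def2-SVP in the gas phase. The products have a reaction energy of -38.7 kcal/mol in electronic energy between the separate, relaxed molecules of the two sides at ωB97M-V/def2-TZVP//B3LYP-D3(BJ)/def2-SVP in the gas phase. The blind forecast of -65.0 kcal/mol for the reaction energy in electronic energy between the separate, relaxed molecules of the two sides at ωB97M-V/def2-TZVP//B3LYP-D3(BJ)/def2-SVP in the gas phase lies 26.3 kcal/mol under the calculated value.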